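Notes to self on one ring closure. Start with the groups around the reacting atoms in `C/[N+:5]([CH2-:8])=[CH:2]\[C:6](C)=O.N#CC[CH:4]=[CH2:3]>>C[N:5]1[CH2:8][C@H:4](CC#N)[CH2:3][C@@H:2]1[C:6](C)=O`. The left-hand reactant is an azomethine ylide. Its central atom, N5, carries a methyl group and the formal positive charge. On one side of N5 sits C8, a plain methylene end with the formal negative charge, drawn with a single bond to N5. On the other side sits C2, drawn with a double bond to N5. C2 carries one hydrogen and an acetyl group, and the carbonyl carbon of that acetyl group is C6. So the three-atom unit has one unsubstituted end and one end with a substituent.

The right-hand reactant, `[CH2:3]=[CH:4]CC#N`, is a terminal alkene. C3 is its unsubstituted methylene end. C4 carries one hydrogen and a cyanomethyl arm, a methylene group ending in the cyano group. That cyano group stays as drawn on both sides of the arrow.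

Now the new connections. In the product `C[C:6](=O)[C@H:2]1[CH2:3][C@@H:4](CC#N)[CH2:8][N:5]1C`, C2 is bonded to C3 and C8 is bonded to C4. The acetyl-bearing end of the ylide therefore meets the methylene end of the alkene, and the plain methylene end of the ylide meets the carbon with the cyanomethyl arm. The product has a five-membered ring of four carbons and one nitrogen. Its methyl group stays on the nitrogen, and the acetyl group and the cyanomethyl arm stand on two ring carbons with one ring methylene between them. Both of those carbons are stereocentres as drawn. The saddle point of this step is endo, with the acetyl carbonyl group s-cis to the C2-N5 double bond.

Each number in a solvent rests on single points at the gas-phase geometries, in electronic energy at B3LYP-D3(BJ)/def2-SVP, and is set against the gas phase; the barrier is counted from the complex of the two partners; up to 0.5 kcal/mol counts as about the same.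

For this saddle point the calculation gives a barrier of 7.0 kcal/mol in the gas phase.

For acetonitrile, the conductor-like model raises the barrier by 0.6 kcal/mol; SMD raises it by 0.4 kcal/mol: the second counts as about the same as in the gas phase.

For toluene, the conductor-like model raises the barrier by 0.4 kcal/mol; SMD raises it by 0.3 kcal/mol: both count as about the same as in the gas phase.

Acetonitrile and toluene leave the barrier about where the other does, 0.2 kcal/mol apart, both in the conductor-like model.

The charges are IAO charges.

The labelled atoms are, as drawn, the ylide carbons C2 and C8, its nitrogen N5, the acetyl carbonyl carbon C6 and the alkene carbons C3 and C4; C2-C3 and C8-C4 form, C3-C4 and C2-N5 drop to single bonds, and C2-C6 and C8-N5 are drawn single on both sides of the arrow.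

At the transition state the labelled atoms bear about as much charge, signs aside, as at the reactant end of the path.

In every 100 steps computed alike whose labelled atoms bear about as much charge, signs aside, at the transition state, acetonitrile in the conductor-like model lowers the barrier in 51, raises it in 16 and leaves it about the same in 33: this step belongs to the 16 with the higher barrier; in SMD acetonitrile leaves this step's barrier about the same.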